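`N#CC[C:7]#[N+:5][S-:2].COC[C:4](c1ncco1)=[O:9]`

What does it do to the barrier of this ring closure when the group on C7 is changed from cyanomethyl to trifluoromethyl? The cyanomethyl member is drawn as `N#CC[C:7]#[N+:5][S-:2].COC[C:4](c1ncco1)=[O:9]>>COC[C@:4]1(c2ncco2)[S:2][N:5]=[C:7](CC#N)[O:9]1`. The trifluoromethyl member uses the partner `FC(F)(F)C#[N+][S-]` and meets the same ketone, `COC[C:4](=[O:9])c1ncco1`. Nothing else differs between the two, and the ketone carbon C4 bears a methoxymethyl group and an oxazole ring in both.

In the drawing, the chain C7, N5, S2 adds across the carbonyl of the ketone. C7-O9 forms and S2-C4 forms, so a ring closes, giving `COC[C@@:4]1(c2ncco2)[O:9][C:7](CC#N)=[N:5][S:2]1` in the cyanomethyl case. The group I am changing sits directly on C7, an atom that gains a bond. That leaves me with plain questions. How high is the barrier in each member? What does each transition state look like at C7, and what does it look like at the far end, at S2?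

For the energies, the level is ωB97M-V/def2-TZVP//B3LYP-D3(BJ)/def2-SVP in the gas phase and the energies are given in electronic energy, unless something else is named; a barrier is counted from the separated molecules. Put side by side, from the cyanomethyl member to the trifluoromethyl member the barrier in electronic energy above the separated molecules at ωB97M-V/def2-TZVP//B3LYP-D3(BJ)/def2-SVP in the gas phase goes up by 4.1 kcal/mol, from 0.5 kcal/mol to 4.6 kcal/mol.

Now the transition states, where bond orders are Wiberg bond orders in the IAO basis and charges are IAO charges, at B3LYP-D3(BJ)/def2-SVP. On position along the path, the transition state is early in both members. Looking at the progress of the bonds, the two members are about the same in the mean share of their change in bond order that the two forming bonds have made and the charge on C4, all at the transition state.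

The charges are what I turn to next, starting with the atom that carries the group. At that carbon, the charge on C7 at the transition state of the trifluoromethyl member, 0.15 e, is more negative than that at the transition state of the cyanomethyl member, 0.26 e. The oxygen it is bonding to comes next, and there the charge on O9 at the transition state of the trifluoromethyl member, -0.41 e, is more positive than that at the transition state of the cyanomethyl member, -0.44 e. Moving to the other new bond, S2-C4, I check the sulfur end, where the charge on S2 at the transition state of the trifluoromethyl member, 0.06 e, is more positive than that at the transition state of the cyanomethyl member, 0.03 e.

How evenly do the two new bonds grow in? On that count, the synchronicity at the transition state of the trifluoromethyl member, 0.98, is larger than that at the transition state of the cyanomethyl member, 0.91. At the end of the step, the reaction energy in electronic energy between the separate, relaxed molecules of the two sides at ωB97M-V/def2-TZVP//B3LYP-D3(BJ)/def2-SVP in the gas phase for the cyanomethyl member, -45.9 kcal/mol, and that for the trifluoromethyl member, -46.4 kcal/mol, are about the same.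

The barrier can also be read from the method behind the geometries, where the barrier in electronic energy above the separated molecules at B3LYP-D3(BJ)/def2-SVP in the gas phase for the trifluoromethyl member, 1.1 kcal/mol, is higher than that for the cyanomethyl member, -2.8 kcal/mol.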